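`CCOC1=[CH:1][C@:8]2(C)[N:2]=[N:7][C@H:5]1[N:11]=[N:4]2>>CCOc1[cH:5][n:7][n:2][c:8](C)[cH:1]1.[N:11]#[N:4]`

`CC(C)(C)[C:3]1=[CH:1][C@:8]2(C)[N:2]=[N:7][C@H:5]1[N:11]=[N:4]2>>CC(C)(C)[c:3]1[cH:5][n:7][n:2][c:8](C)[cH:1]1.[N:11]#[N:4]`

The two reactions shown share their class: either one, taken from left to right as drawn, is a retro-Diels-Alder loss of dinitrogen from the bicyclic adduct of an azine and an alkyne.

In the ethoxy member and the tert-butyl member alike, the left-hand side is a single bicyclic molecule whose two bridgeheads, C8 with its methyl group and C5 with its hydrogen, are joined by three two-atom bridges: the carbons C1 and C3, the nitrogens N2 and N7, and the nitrogens N4 and N11. The right-hand side of each holds two molecules: a six-membered ring of C1, C3, C5, N7, N2 and C8, and dinitrogen made of N4 and N11. Two bonds break, C8-N4 and N11-C5. N4-N11, drawn double on the left, is a triple bond on the right. In the six-membered ring, C8-N2, C8-C1 and C5-N7 gain double-bond character, while N7-N2 ceases to be a drawn double bond. The one group that is changed stands on C3: ethoxy, bonded through its oxygen, in the ethoxy member, and tert-butyl, bonded through its quaternary carbon, in the tert-butyl member. On the left-hand side C3 is bonded to C5, the carbon end of the breaking N11-C5 bond, and the group sits next to that atom. On the right-hand side it stands on the same C3, a ring atom bonded to C5.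

Neither kind of energy has structures of its own: structures and harmonic frequencies are those of B3LYP-D3(BJ)/def2-SVP; lower means more negative or less positive, and a lower member is named only where the two differ by more than 1.0 kcal/mol; right-hand side less left-hand side, taken between the separate, relaxed molecules of the two sides: that is either member's reaction energy; what is compared throughout is the reaction energy at B3LYP-D3(BJ)/def2-SVP in the gas phase; zero-point correction means adding, for each molecule, the energy that its harmonic vibrations keep at absolute zero.

The reaction energies in electronic energy are -61.8 kcal/mol (the ethoxy member) and -57.7 kcal/mol (the tert-butyl member), so that the ethoxy member lies 4.1 kcal/mol lower.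

The ethoxy member's reaction energy in the zero-point-corrected energy amounts to -64.1 kcal/mol, the tert-butyl member's to -59.9 kcal/mol; the two differ by 4.2 kcal/mol, with the ethoxy member the lower.

The difference, the tert-butyl member's reaction energy less the ethoxy member's, is itself a reaction energy: that of a formal exchange, the tert-butyl member's reaction run forwards and the ethoxy member's run backwards.

As the kind of energy changes, the ethoxy member's reaction energy shifts by -2.3 kcal/mol, the tert-butyl member's by -2.2 kcal/mol; that takes the difference from +4.1 kcal/mol to +4.2 kcal/mol: a change of 0.1 kcal/mol.

For this class the count runs over 48 pairs, which draw on 35 reactions: by size, reaction energies shift by 2.4 kcal/mol in the median and differences change by 0.1 kcal/mol; eight in ten differences change by no more than 0.2 kcal/mol; of 26 pairs with a lower member in electronic energy, that member is still the lower in the zero-point-corrected energy in 25, the other one in none, and the call is too close in 1; this pair was itself counted.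

For a pair of the class that was not counted, the difference in the zero-point-corrected energy can be put equal to the one in electronic energy, a rule that is off by 0.2 kcal/mol or less eight times out of ten; the ranking is kept in 25 of 26 ranked pairs; the 0.1 kcal/mol of a difference compares with 2.4 kcal/mol for a reaction energy on its own: at least double; the 0.2 kcal/mol reflects how the differences scatter, not how accurate the harmonic treatment is.

Held against that rule, this pair's difference changes by 0.1 kcal/mol, within the rule's 0.2 kcal/mol; in electronic energy as in the zero-point-corrected energy, the lower reaction energy belongs to the ethoxy member.

How often such an estimate holds was counted on some computed cases of the class; for further cases it may hold less often.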